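Two groups stand beside the reacting atoms in `C[O:1][C:9][CH2:5]C1CCC1>>C[O:1]/[CH:9]=[CH:5]/C1CCC1`: a methoxy group, whose oxygen O1 is bonded to C9, and a cyclobutyl group, attached through one of its ring carbons to C5. As drawn, from left to right, this step is a 1,2-shift of hydrogen in a singlet carbene.

The reactant carries no formal charge, and its carbene carbon is C9. This atom is drawn with two bonds, one to O1 and one to C5, and it bears no hydrogen. O1 links C9 to a methyl group. C5 is a methylene carbon between C9 and the cyclobutyl group: beside these two neighbours it bears two hydrogens, one of which is named H5. The cyclobutyl group is a four-membered ring of carbon atoms, and the drawn structures show each of its bonds unchanged across the arrow.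

C5 and C9 are already bonded in the reactant, so H5 changes its partner between two adjacent carbons. The H5-C5 bond breaks, and H5-C9 forms. The drawing has no second molecule in this step, and reactant and product are isomers. O1-C9 is drawn as a single bond on both sides of the arrow, and the methyl group stays on O1.

The product is new in its carbon-carbon double bond: C5-C9 rises to a double bond. C9 now bears O1 and the former H5, and C5 bears the cyclobutyl group and one hydrogen. As drawn, the methoxy and cyclobutyl groups stand trans across that double bond.

In this class one molecule passes through the saddle point; level, geometries and harmonic frequencies: B3LYP-D3(BJ)/def2-SVP; an ideal gas, 298.15 K, 1 atm; barriers count from the reactant at its lowest located minimum. A Gibbs free energy of activation adds to the electronic barrier the changes in zero-point energy, thermal enthalpy and, times minus the temperature, entropy. 20.7 kcal/mol in electronic energy, 19.1 kcal/mol in free energy: a correction of -1.6 kcal/mol. Four in five of 117 counted reactions of the class show a correction from -2.6 kcal/mol to -0.8 kcal/mol, median -1.6 kcal/mol; here it lies inside that range. For a further reaction of the class: its electronic barrier less 1.6 kcal/mol, margin 1.0 kcal/mol: enough in at least four of five counted reactions. For this reaction the median correction gives 19.1 kcal/mol, the computed barrier 19.1 kcal/mol: a gap of 0.0 kcal/mol, inside the margin.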